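Which groups sit on the reacting atoms of `C[C:6](C)([CH2:9]C(F)F)[N+:8](C)(C)[O-:7]>>C[C:6](C)=[CH:9]C(F)F.C[N:8](C)[OH:7]`? C6 carries two methyl groups besides N8 and C9. C9 is a methylene carbon: H9 is one of its two hydrogens, and a difluoromethyl group stands on it beside C6. N8 carries two methyl groups besides C6 and O7. N8 bears the positive formal charge and O7 the negative one.

The step drawn here, read from left to right, is a Cope elimination.

Which bonds break and which forms? H9-C9 breaks and H9-O7 forms. The left side holds a single molecule, so H9 passes from carbon to oxygen within it. C6-N8 breaks as well, and this parts the molecule into two.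

What is new in the products? C9-C6 rises to a double bond in `C[C:6](C)=[CH:9]C(F)F`, where C6 bears its two methyl groups and C9 bears its remaining hydrogen and the difluoromethyl group. In `C[N:8](C)[OH:7]` N8 is neutral, with two methyl groups and O7, and O7 bears the former H9.

Electronic energies in the gas phase, barriers from the reactant at its lowest located minimum; both levels on geometries from B3LYP-D3(BJ)/def2-SVP.

Between B3LYP-D3(BJ)/def2-SVP and ωB97M-V/def2-TZVP this step's barrier moves by +9.0 kcal/mol: from 13.7 kcal/mol to 22.7 kcal/mol. Eight of ten of the 81 steps of its class computed alike show a move between +4.9 kcal/mol and +12.0 kcal/mol, with a median of +9.1 kcal/mol: this step lies inside that span. The class's median added to the barrier at B3LYP-D3(BJ)/def2-SVP estimates the barrier at ωB97M-V/def2-TZVP for a next step computed alike, 4.2 kcal/mol being the allowance: in eight of ten cases or more a counted step stayed within the allowance. Taken as it is, this step's barrier at B3LYP-D3(BJ)/def2-SVP misses the one at ωB97M-V/def2-TZVP by 9.0 kcal/mol; adding the median gives 22.8 kcal/mol and leaves 0.1 kcal/mol: within the allowance. This step is one of the 81 steps counted.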